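Picture what the forecaster saw: `C[CH:7]([CH:6]=[O:8])[C:5](N)=O.C[OH:1]>>C[O:1][CH:7](C)[CH:6]([OH:8])[C:5](N)=O`. The forecaster thought at once of a rearrangement tied to the addition of an alcohol. Let us read the drawing ourselves before we hear the rest. In the reactant `C[CH:7]([CH:6]=[O:8])[C:5](N)=O`, C7 holds both the aldehyde carbon C6 and the amide carbon C5. The partner is methanol, `C[OH:1]`. In the product `C[O:1][CH:7](C)[CH:6]([OH:8])[C:5](N)=O`, the amide carbon sits on C6 and the methoxy oxygen sits on C7. What has to change? C6-C5 forms, C7-O1 forms, O8-H1 forms, C7-C5 breaks and O1-H1 breaks. The reacting atoms form a ring of six atoms at the saddle point.

Now the reasoning. The forecaster judged the carboxamide to be a poor migrating group. It reasoned that the bridging carbon would have little electron density to hold a three-centre arrangement. The forecaster held that methanol is a weak acid, so the proton was expected to give C6 scant help in accepting the migrating carbon. With no further molecule to relay the proton, the forecaster expected a very demanding climb. On geometry, the forecaster pictured C5 roughly equidistant between C7 and C6, so that the new C6-C5 contact should still be long. The O1-H1 bond was expected to be clearly stretched though still intact. The forecaster concluded that bond making and bond breaking would each be about equally advanced, a saddle point in the middle.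

What does the saddle point look like? The calculation gives C6-C5 at 1.71 Å and C7-O1 at 2.30 Å and O8-H1 at 1.75 Å and C7-C5 at 2.33 Å and O1-H1 at 1.00 Å at the transition state. So C5 sits nearer to C6 than to C7, whereas the forecaster had pictured it roughly equidistant. To speak of how much each bond has changed you need a definition: by bond order is meant the Wiberg bond order in the IAO basis, by charge the IAO charge, at B3LYP-D3(BJ)/def2-SVP on the data set's geometries. Take the two carbon-carbon bonds: C7-C5 has made 85% of its change in bond order at the transition state, and C6-C5 has made 69% of its change in bond order. And the bonds around the methanol? Here C7-O1 has made 21% of its change in bond order, O1-H1 has made 17% of its change in bond order, and O8-H1 has made 16% of its change in bond order. For the proton's two bonds, O1-H1 and O8-H1 are about equally far along at the transition state. Over the whole set, the several forming and breaking bonds have made 42% of their change in bond order on average at the transition state, and the calculation gives a synchronicity of 0.58 at the transition state. Where does the charge sit? The calculation finds a charge of -0.70 e on O8 at the transition state and a charge of 0.10 e on C7.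

How high is the climb? A convention comes before any energy: barriers are counted from the separate reactants, each as the data set optimised it on its own; unless something else is named they are given in electronic energy, in the gas phase, at B3LYP-D3/TZVP. The energies are the RGD1 data set's own, at B3LYP-D3/TZVP; the set assigned the saddle point to this reaction with a trained classifier and reports no path followed from it at a DFT level; bond orders and charges are ours, at B3LYP-D3(BJ)/def2-SVP on the data set's geometries. The calculation gives a barrier of 52.9 kcal/mol in electronic energy at B3LYP-D3/TZVP in the gas phase (above the separate reactants, each as the data set optimised it on its own). Between the two sides it finds a reaction energy of -8.9 kcal/mol in electronic energy at B3LYP-D3/TZVP in the gas phase (between the molecules of the two sides, each as the data set optimised it on its own). For the way back you have a 61.8 kcal/mol reverse barrier in electronic energy at B3LYP-D3/TZVP in the gas phase (above the product as the data set optimised it on its own).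

Now go through the items one by one. On the height: the blind forecast of 52.0 kcal/mol for the barrier in electronic energy at B3LYP-D3/TZVP in the gas phase (above the separate reactants, each as the data set optimised it on its own) came out 0.9 kcal/mol too low, which counts as a hit. On the position of the saddle point: the blind forecast that the transition state would be central holds: this is a central transition state. On the new carbon-carbon bond: the blind forecast of 2.05 Å for C6-C5 at the transition state came out 0.34 Å too long. On the methanol's own bond to its proton: the forecast of 1.25 Å for O1-H1 came out 0.25 Å too long.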